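`CCC/[CH:4]=[S+:8]/[O-:7].C[C:9]#[C:1]Br`

The job needs two new bonds: C4-C9 forms, and O7-C1 forms. Nothing breaks outright. C4-S8 drops to a single bond, and C9-C1 drops to a double bond. The whole change, with the reacting atoms labelled, is `CCC/[CH:4]=[S+:8]/[O-:7].C[C:9]#[C:1]Br>>CCC[C@@H:4]1[S:8][O:7][C:1](Br)=[C:9]1C`.

One molecule is `CCC/[CH:4]=[S+:8]/[O-:7]`. Its carbon, C4, carries a propyl chain and one hydrogen and is double-bonded to S8. S8 has a formal positive charge and carries O7, which has a formal negative charge. The propyl chain is drawn trans to O7. So C4, S8 and O7 make an open chain of three atoms, with carbon at one end and oxygen at the other.

The other molecule is `C[C:9]#[C:1]Br`, a small alkyne. C9 carries a methyl group, C1 carries a bromine, and neither carbon has a hydrogen. The new bonds tie the two ends of the open chain to the two ends of this triple bond: carbon goes to the methyl-bearing carbon, and oxygen goes to the bromine-bearing carbon. All of this happens in the same step, and at the transition state the reacting atoms form a ring of five atoms.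

The product is `CCC[C@@H:4]1[S:8][O:7][C:1](Br)=[C:9]1C`, a ring of five atoms. Going round it, the order is C4, S8, O7, C1, C9, and back to C4. Sulfur and oxygen sit side by side in the ring, and neither has a formal charge as drawn. The propyl chain and the hydrogen stay on C4, which is now a stereocentre. The bromine stays on C1, which now also holds O7. The methyl group stays on C9, which now also holds C4. The ring's one carbon-carbon double bond lies between C1 and C9.

A card of this reaction's class is counted over 39 reactions that we have computed ourselves, each with a path that joins its two ends; each is, as drawn, a 1,3-dipolar cycloaddition of a sulfine (a thiocarbonyl oxide) to an alkyne; all of them pair a thiocarbonyl S-oxide with an internal alkyne, and vary in the group trans to the oxygen on the thiocarbonyl S-oxide's hydrogen-bearing carbon and in the group on the triple bond across from the methyl group. At ωB97M-V/def2-TZVP//B3LYP-D3(BJ)/def2-SVP in the gas phase, all energies are electronic; a barrier counts from the separated molecules. The card's barriers have a median of 21.2 kcal/mol; eight of ten lie between 17.9 kcal/mol and 24.1 kcal/mol. How far such an estimate carries, the members show: left out in turn and given the median of the others, they are missed by 2.0 kcal/mol on the mean; for 49% of them the estimate lies within two kcal/mol. Made without this reaction, the estimate is 21.2 kcal/mol. Its calculated barrier is 23.8 kcal/mol. This barrier lies inside the span in which eight of ten of the card's barriers lie. The estimate is 2.6 kcal/mol too low; this miss is larger than the card's mean error, 2.0 kcal/mol. At the saddle point, C4-C9 measures 2.16 Å to 2.31 Å in eight of ten of the card's reactions, 2.28 Å by the card's estimate and 2.31 Å in the calculation; O7-C1 measures 2.09 Å to 2.28 Å in eight of ten of the card's reactions, 2.20 Å by the card's estimate and 2.13 Å in the calculation. The saddle point is early, judged by how far the bond changes have come.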